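`[CH:2]#[N+:8][S-:1].CC[C:6](C=O)=[CH2:9]>>CC[C@@:6]1(C=O)[CH:2]=[N:8][S:1][CH2:9]1`

`C[C:2]#[N+:8][S-:1].CC[C:6](C=O)=[CH2:9]>>CC[C@@:6]1(C=O)[C:2](C)=[N:8][S:1][CH2:9]1`

The two reactions drawn here belong to one class: read from left to right, each is a 1,3-dipolar cycloaddition of a nitrile sulfide to an alkene.

The hydrogen member and the methyl member differ at a single place, C2 of the nitrile sulfide: the hydrogen member carries a hydrogen atom there, and the methyl member carries a methyl group. C2 is itself a reacting atom, one that gains a bond, and the changed group stands directly on it. In each nitrile sulfide, C2 is triple-bonded to N8, which bears a formal positive charge, and N8 is bonded to S1, which bears a formal negative charge. The alkene partner is the same in both reactions. Its double bond is C6-C9, where C9 is a methylene end and C6 carries an ethyl group and an aldehyde group. Two bonds form in each reaction: C2-C6 and S1-C9. No pair of bonded atoms comes apart. C6-C9 drops to a single bond, and C2-N8, drawn triple in the nitrile sulfide, is drawn double in the product. Each product is an uncharged five-membered ring that runs through C6, C2, N8, S1 and C9 and closes back on C6. In this ring, S1 is bonded to both N8 and C9, and C6 is a stereocentre that retains its ethyl and aldehyde groups.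

The energies at both levels rest on the geometries optimised at B3LYP-D3(BJ)/def2-SVP; which barrier is the lower is said only for gaps over 1.0 kcal/mol; the barriers are told in electronic energy, in the gas phase; both members' barriers are counted from the separated molecules. At M06-2X/def2-TZVP the barrier is 6.9 kcal/mol for the hydrogen member and 5.4 kcal/mol for the methyl member: the two lie 1.5 kcal/mol apart, and the methyl member has the lower barrier. The hydrogen member's barrier stands at 5.9 kcal/mol and the methyl member's at 4.2 kcal/mol at ωB97M-V/def2-TZVP; the gap is 1.7 kcal/mol, and the lower barrier is the methyl member's. The barriers move by -1.0 kcal/mol for the hydrogen member and by -1.2 kcal/mol for the methyl member between M06-2X/def2-TZVP and ωB97M-V/def2-TZVP; the methyl member's barrier less the hydrogen member's makes a gap of -1.5 kcal/mol before the change and of -1.7 kcal/mol after, a move of 0.2 kcal/mol. Over 1,039 counted pairs, made of 586 reactions of this class, by size, the median move is 1.3 kcal/mol for a barrier and 0.3 kcal/mol for a gap, and eight gaps of ten move by 0.5 kcal/mol or less; of the 696 pairs whose gap is called at M06-2X/def2-TZVP, the order is kept at ωB97M-V/def2-TZVP by 641, turned round by none and too close to call for 55; the count holds this pair too. Where a further pair of the class comes in, the gap at M06-2X/def2-TZVP stands for the gap at ωB97M-V/def2-TZVP, give or take 0.5 kcal/mol in eight cases of ten; the barriers themselves move at least twice as far: 1.3 kcal/mol in the median against 0.3 kcal/mol; these numbers are on the change of level alone, not on how true either level is. Here the gap moves by 0.2 kcal/mol and so lies within the 0.5 kcal/mol that eight of ten keep; the methyl member has the lower barrier at M06-2X/def2-TZVP and at ωB97M-V/def2-TZVP alike: the order holds.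

How often such an estimate holds was counted on some computed cases of the class; for further cases it may hold less often.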